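Both paths start from the same pair of molecules. The azide `C=CC[N:7]=[N+:9]=[N-:6]` carries an allyl group on N7, N9 stands in the middle of the chain, and N6 is the terminal nitrogen with no substituent. The alkene `C/[CH:1]=[CH:8]/OC(F)(F)F` carries a methyl group on C1 and a trifluoromethoxy group on C8, attached through its oxygen. The two ends of the azide can meet the two ends of the alkene in two ways, and two bonds form in each.

In the reaction drawn as `C=CC[N:7]=[N+:9]=[N-:6].C/[CH:1]=[CH:8]/OC(F)(F)F>>C=CC[N:7]1[N:9]=[N:6][C@@H:8](OC(F)(F)F)[C@@H:1]1C`, N7-C1 and N6-C8 form. The product `C=CCN1N=N[C@@H](OC(F)(F)F)[C@@H]1C` has the trifluoromethoxy-bearing carbon at the terminal nitrogen and the methyl-bearing carbon at the allyl-substituted nitrogen. In the reaction drawn as `C=CC[N:7]=[N+:9]=[N-:6].C/[CH:1]=[CH:8]/OC(F)(F)F>>C=CC[N:7]1[N:9]=[N:6][C@H:1](C)[C@H:8]1OC(F)(F)F`, N7-C8 and N6-C1 form. The product `C=CC[N:7]1[N:9]=[N:6][C@H:1](C)[C@H:8]1OC(F)(F)F` has the trifluoromethoxy-bearing carbon at the substituted nitrogen and the methyl-bearing carbon at the terminal one. Each product is a ring of five atoms, three nitrogens and two carbons. In both, C1-C8 drops to a single bond, and so does N7-N9.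

The forecaster reasoned that the oxygen lone pair would push electron density onto C1 and that the trifluoromethyl group would drain much of that donation. The forecaster judged that C1 would be the more nucleophilic end of the alkene and that C8 would be the end receiving the nucleophilic partner. The forecaster thought that N6 would be the electrophilic end of the azide and that N7 would be its nucleophilic end. The forecaster argued that the best matched pairing would bring N6 onto C1 and N7 onto C8. The forecaster expected that the path with the trifluoromethoxy-bearing carbon at substituted nitrogen would have the lower barrier.

The level is ωB97M-V/def2-TZVP//B3LYP-D3(BJ)/def2-SVP in the gas phase, the energies are given in electronic energy and a barrier is counted from the separated molecules, unless something else is named. The blind forecast that the trifluoromethoxy-bearing carbon at substituted nitrogen path would have the lower barrier does not hold: the barrier in electronic energy above the separated molecules at ωB97M-V/def2-TZVP//B3LYP-D3(BJ)/def2-SVP in the gas phase on the trifluoromethoxy-bearing carbon at terminal nitrogen path, 23.0 kcal/mol, and that on the trifluoromethoxy-bearing carbon at substituted nitrogen path, 22.1 kcal/mol, are about the same.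

The two saddle points come next. At each transition state the reacting atoms form a ring of five atoms. The bond orders are of Wiberg's kind, in the IAO basis and the charges are IAO charges, at B3LYP-D3(BJ)/def2-SVP. The new bonds give the position of each saddle point on its path, and the transition state is early in both paths. For the pairing of N7 with C1, N7-C1 has covered 36% of the way to its product bond order at the transition state of the trifluoromethoxy-bearing carbon at terminal nitrogen path, and N6-C8 has covered 36% of the way to its product bond order. N7-C1 and N6-C8 are about equally far along at the transition state of the trifluoromethoxy-bearing carbon at terminal nitrogen path. For the pairing of N7 with C8, N7-C8 has covered 31% of the way to its product bond order at the transition state of the trifluoromethoxy-bearing carbon at substituted nitrogen path, and N6-C1 has covered 37% of the way to its product bond order.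

The two barriers can now be set side by side: the barrier in electronic energy above the separated molecules at ωB97M-V/def2-TZVP//B3LYP-D3(BJ)/def2-SVP in the gas phase of the trifluoromethoxy-bearing carbon at substituted nitrogen path and that of the trifluoromethoxy-bearing carbon at terminal nitrogen path lie 0.9 kcal/mol apart, which counts as about the same. The trifluoromethoxy-bearing carbon at substituted nitrogen path and the trifluoromethoxy-bearing carbon at terminal nitrogen path lie too close to name a winner.

The azide ends come next, at the saddle points: the two paths are about the same in the charge on N7 and the charge on N6, all at the transition state. The alkene carbons carry the contrast between the two structures. The path with N7 bonding to C1 has C1 with a charge of -0.12 e at the transition state of the trifluoromethoxy-bearing carbon at terminal nitrogen path, beside C8 with a charge of 0.02 e. The path with N7 bonding to C8 has C8 with a charge of 0.07 e at the transition state of the trifluoromethoxy-bearing carbon at substituted nitrogen path, beside C1 with a charge of -0.17 e.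

The two ring products can be compared as well: the reaction energy in electronic energy between the separate, relaxed molecules of the two sides at ωB97M-V/def2-TZVP//B3LYP-D3(BJ)/def2-SVP in the gas phase on the trifluoromethoxy-bearing carbon at terminal nitrogen path, -32.2 kcal/mol, is higher than that on the trifluoromethoxy-bearing carbon at substituted nitrogen path, -35.5 kcal/mol. A second pair of barriers belongs to the method of the geometries: the barrier in electronic energy above the separated molecules at B3LYP-D3(BJ)/def2-SVP in the gas phase on the trifluoromethoxy-bearing carbon at substituted nitrogen path, 14.8 kcal/mol, is lower than that on the trifluoromethoxy-bearing carbon at terminal nitrogen path, 16.2 kcal/mol.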